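In the reactant `C/C(N)=[C:1](C)\[C:9](=[C:7](/C)O)[NH2:3]`, C9 carries the amino group of N3 and a double bond to C7, and C7 bears a methyl group and a hydroxyl group. C1 is joined to C9 by a single bond; it bears a methyl group and a double bond to a carbon that holds a methyl group and an amino group. The step is `C/C(N)=[C:1](C)\[C:9](=[C:7](/C)O)[NH2:3]>>C/C(N)=[C:1](/C)[C:7](C)(O)[C-:9]=[NH2+:3]`. On the product side, C7 carries a methyl group, the hydroxyl group, C1 and C9, and C9 is drawn with a formal negative charge and a double bond to a positively charged N3. C7-C1 forms and C9-C1 breaks, C9-N3 rises to a double bond, and C9-C7 drops to a single bond. C1 thus passes from C9 to C7.

From these structures the forecaster pictured a bridged arrangement in which C1 would be partly bonded to both C9 and C7. The forecaster judged the product to be an aminocarbene. It reasoned that giving up a conjugated double bond and a normal carbon-carbon bond for a carbene would be strongly uphill. The reverse step should then have only a small barrier, and the forward barrier should be the endothermicity plus a little. The forecaster concluded that so uphill a step should have a late transition state. C1 should stand roughly equidistant from C7 and C9, and bond making and breaking should proceed in concert. No intermediate or shoulder was expected; the path should run in a single stage.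

For the energies that follow, energies are given in electronic energy at B3LYP-D3(BJ)/def2-SVP in the gas phase, unless something else is named, and a barrier is counted from the minimum at the reactant end of the path. Charges are IAO charges and bond orders are Wiberg bond orders in the IAO basis. Take C7-C1 and C9-C1: 2% into the stretch of the path in which the bonds change, the electronic energy at B3LYP-D3(BJ)/def2-SVP in the gas phase stands at 36.7 kcal/mol above the minimum at the reactant end of the path; C7-C1 is 2.28 Å long (bond order 0.05), C9-C1 is 1.50 Å long (0.99). How high is the climb at the saddle point? The calculation gives a barrier of 66.8 kcal/mol in electronic energy above the minimum at the reactant end of the path at B3LYP-D3(BJ)/def2-SVP in the gas phase. The same saddle point carries a barrier of 65.0 kcal/mol in electronic energy above the minimum at the reactant end of the path at ωB97M-V/def2-TZVP//B3LYP-D3(BJ)/def2-SVP in the gas phase. The blind forecast of 50.0 kcal/mol for the barrier in electronic energy above the minimum at the reactant end of the path at B3LYP-D3(BJ)/def2-SVP in the gas phase lies 16.8 kcal/mol under the calculated value. Where does the transition state lie? The transition state lies at 56% of the stretch of the path in which the bonds change. The blind forecast that the transition state would be late does not hold: judged by how far the bond changes have come, the transition state is central. The bonds to look at here are again C7-C1 and C9-C1: 56% into the stretch of the path in which the bonds change, the electronic energy at B3LYP-D3(BJ)/def2-SVP in the gas phase stands at 66.8 kcal/mol above the minimum at the reactant end of the path; C7-C1 is 1.74 Å long (bond order 0.59), C9-C1 is 1.69 Å long (0.65). At 56% of that stretch the path is not yet at its end: the energy there lies 22.9 kcal/mol above the minimum at the product end of the path. At this level, the reverse barrier is thus higher than the small one the forecaster expected. The step has a reaction energy of 43.9 kcal/mol in electronic energy between the minima at the two ends of the path at B3LYP-D3(BJ)/def2-SVP in the gas phase. Do the two bonds at C1 change together or one after the other? The blind forecast that the two bonds would change together along the path is one that the numbers lean against: at the saddle point they put the making of C7-C1 ahead of the breaking of C9-C1, though not by enough on every measure for a firm call. The profile as a whole remains. The forecast that the path would run in one stage holds: the path has a single stage.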